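How far does the barrier of this step differ from one level of theory to another?

Let us begin with the drawing of `COC(=O)c1ccc([C@@H:6]2[CH:5]=[CH:3][CH2:9]O2)cc1`. C6 carries H6, a benzene ring with a methyl ester group at the opposite ring position, the ring oxygen and C5. On the other side of that oxygen stands C9, a methylene carbon that carries H9 and is joined to C3. Between C3 and C5 lies the one carbon-carbon double bond of the ring.

The step drawn here, read from left to right, is a loss of dihydrogen from a five-membered ring (a 1,4-elimination across the ring).

Now compare both sides of the drawing. H6-C6 breaks, C9-H9 breaks, and H6-H9 is the new bond. In the ring, C6-C5 and C3-C9 each rise to a double bond, and C5-C3 drops to a single bond. The product is `COC(=O)c1ccc(-c2ccco2)cc1`, along with dihydrogen.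

The saddle point and the minima on both sides were optimised at B3LYP-D3(BJ)/def2-SVP in gas phase. Every other level here is a single point on those geometries. That leaves two open questions. How high is the barrier at each level? And what separates the two sides in energy?

Barriers are counted from the reactant at its lowest located minimum; unless something else is named they are given in electronic energy, in the gas phase, at B3LYP-D3(BJ)/def2-SVP.

Take the shifts before the barriers themselves. The next level keeps the basis set of the geometry's own level: set against B3LYP-D3(BJ)/def2-SVP, B3LYP/def2-SVP//B3LYP-D3(BJ)/def2-SVP moves the barrier, counted from the reactant at its lowest located minimum, by 0.8 kcal/mol, which counts as about the same, both in electronic energy in the gas phase. Then the basis set changes: set against B3LYP-D3(BJ)/def2-SVP, B3LYP-D3(BJ)/6-31G(d)//B3LYP-D3(BJ)/def2-SVP raises the barrier, counted from the reactant at its lowest located minimum, by 3.2 kcal/mol, both in electronic energy in the gas phase. Back on the original basis set, a new functional enters: set against B3LYP-D3(BJ)/def2-SVP, PBE0-D3(BJ)/def2-SVP//B3LYP-D3(BJ)/def2-SVP lowers the barrier, counted from the reactant at its lowest located minimum, by 1.1 kcal/mol, both in electronic energy in the gas phase. Another functional takes its place on that basis set: set against B3LYP-D3(BJ)/def2-SVP, ωB97X-D/def2-SVP//B3LYP-D3(BJ)/def2-SVP raises the barrier, counted from the reactant at its lowest located minimum, by 3.7 kcal/mol, both in electronic energy in the gas phase. That functional then meets a new basis set: set against B3LYP-D3(BJ)/def2-SVP, ωB97X-D/def2-TZVP//B3LYP-D3(BJ)/def2-SVP raises the barrier, counted from the reactant at its lowest located minimum, by 4.6 kcal/mol, both in electronic energy in the gas phase.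

Now for the heights themselves, in the same order of levels. In the calculation, on the geometries optimised at B3LYP-D3(BJ)/def2-SVP, the saddle point's and those of the minima on both sides, the barrier in electronic energy above the reactant at its lowest located minimum in the gas phase comes to 48.2 kcal/mol at B3LYP-D3(BJ)/def2-SVP, 49.1 kcal/mol at B3LYP/def2-SVP, 51.4 kcal/mol at B3LYP-D3(BJ)/6-31G(d), 47.2 kcal/mol at PBE0-D3(BJ)/def2-SVP, 52.0 kcal/mol at ωB97X-D/def2-SVP and 52.9 kcal/mol at ωB97X-D/def2-TZVP.

Now the reaction energies, again in that order. The series opens with a 6.8 kcal/mol reaction energy in electronic energy between the separate, relaxed molecules of the two sides at B3LYP-D3(BJ)/def2-SVP in the gas phase. Next stands a 4.8 kcal/mol reaction energy in electronic energy between the separate, relaxed molecules of the two sides at B3LYP/def2-SVP//B3LYP-D3(BJ)/def2-SVP in the gas phase. Then comes an 8.1 kcal/mol reaction energy in electronic energy between the separate, relaxed molecules of the two sides at B3LYP-D3(BJ)/6-31G(d)//B3LYP-D3(BJ)/def2-SVP in the gas phase. The fourth entry is a 10.2 kcal/mol reaction energy in electronic energy between the separate, relaxed molecules of the two sides at PBE0-D3(BJ)/def2-SVP//B3LYP-D3(BJ)/def2-SVP in the gas phase. The fifth is a 10.9 kcal/mol reaction energy in electronic energy between the separate, relaxed molecules of the two sides at ωB97X-D/def2-SVP//B3LYP-D3(BJ)/def2-SVP in the gas phase. The series closes with a 10.5 kcal/mol reaction energy in electronic energy between the separate, relaxed molecules of the two sides at ωB97X-D/def2-TZVP//B3LYP-D3(BJ)/def2-SVP in the gas phase.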